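Which molecules stand on the two sides of the step below, and which bonds between its labelled atoms are lost or change their order? In `N#C[C:7]1=[C:5](c2ccc(F)cc2)[C@@H:4]2O[C@H:9]1[CH:1]=[CH:2]2>>N#C[C:7]#[C:5]c1ccc(F)cc1.o1[cH:4][cH:2][cH:1][cH:9]1`, the reacting carbon C7 carries the cyano group, and C5 carries a phenyl ring with fluorine para to C5. Neither C7 nor C5 bears a hydrogen. The reacting carbons C4 and C9 each carry one hydrogen, and their neighbours C2 and C1 also carry one hydrogen each. As drawn, from left to right, this step is a retro-Diels-Alder loss of an alkyne from a 7-oxanorbornadiene to a furan.

The reactant `N#C[C:7]1=[C:5](c2ccc(F)cc2)[C@H:4]2[CH:2]=[CH:1][C@@H:9]1O2` is one bicyclic molecule with C4 and C9 as its bridgehead carbons. Three links join these two carbons: the oxygen atom, the pair C2 and C1 with a double bond between them, and the pair C5 and C7 with a double bond between them. The product side holds two separate molecules. The alkyne `N#C[C:7]#[C:5]c1ccc(F)cc1` contains C7 and C5. The furan `[cH:1]1[cH:2][cH:4]o[cH:9]1` is a five-membered ring with one oxygen atom. Its four carbons are C4, C2, C1 and C9.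

Two bonds break: C4-C5 and C9-C7. These two bonds are the sole links between the atoms of the alkyne and the atoms of the furan. No new bond joins atoms that stand apart in the reactant. Between atoms bonded on both sides, C7-C5 rises to a triple bond, C4-C2 rises to a double bond, C1-C9 rises to a double bond, and C2-C1 drops to a single bond.

Both levels are run on one set of geometries, from B3LYP-D3(BJ)/def2-SVP; reaction energies are differences between the separate, relaxed molecules of the two sides; electronic energies in the gas phase are used throughout. From B3LYP-D3(BJ)/def2-SVP to B3LYP-D3(BJ)/def2-TZVP this step's reaction energy goes from 13.5 kcal/mol to 9.8 kcal/mol: a shift of -3.7 kcal/mol. Among the 242 steps counted for this class, the shift has a median of -4.5 kcal/mol, eight of ten from -6.1 kcal/mol to -3.8 kcal/mol; among those counted, this step lies over that span. On a further step of the class, the class's rule gives that step's reaction energy at B3LYP-D3(BJ)/def2-TZVP as the one at B3LYP-D3(BJ)/def2-SVP less 4.5 kcal/mol; 1.6 kcal/mol is the margin, that span's farthest reach from its median; what the margin covers is the shift's spread among the counted steps, not the error of either level. This step by the rule: 13.5 kcal/mol less 4.5 kcal/mol comes to 9.0 kcal/mol, against 9.8 kcal/mol at B3LYP-D3(BJ)/def2-TZVP, a gap of 0.8 kcal/mol, inside the margin; a step beyond the span's end nearer the median can still lie inside the margin, which is the span's longer side. B3LYP-D3(BJ)/def2-TZVP puts this step's reaction energy too low: on the same geometries ωB97M-V/def2-TZVP gives +17.7 kcal/mol.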